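`O=[S@:9]1[O:5][CH2:3][CH:7]=[CH:8][C@@H:1]1c1ccco1>>O=[S:9]=[O:5].c1coc(/[CH:1]=[CH:8]/[CH:7]=[CH2:3])c1`

`COC[C@@H:1]1[CH:8]=[CH:7][CH2:3][O:5][S@:9]1=O>>COC/[CH:1]=[CH:8]/[CH:7]=[CH2:3].O=[S:9]=[O:5]`

The two reactions drawn here belong to one class: read from left to right, each is a retro-hetero-Diels-Alder loss of sulfur dioxide from a sultine to a diene.

Single change between the two: the group on C1. The 2-furyl member has a furan ring there, joined through the ring carbon next to the furan oxygen; the methoxymethyl member has a methylene carrying a methoxy group. Each reactant is a six-membered ring, read around as C1, S9, O5, C3, C7, C8, with a second oxygen doubly bonded to S9 outside the ring and a double bond between C7 and C8. The bond changes are the same in both members. Two ring bonds break: C1-S9 and C3-O5. No bond forms between atoms that were apart. The other ring bonds change order: C1-C8 rises to a double bond, C7-C3 rises to a double bond, C8-C7 drops to a single bond, and O5-S9 rises to a double bond. Where the changed group sits: directly on C1, an atom that loses its bond to S9. Products: sulfur dioxide, made of S9, O5 and the outer oxygen, plus an open-chain diene with the C1-C8 double bond drawn trans and C3 as its terminal methylene. That diene carries the furan ring on C1 in the 2-furyl member and the methoxymethyl group on C1 in the methoxymethyl member.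

The barriers are told in electronic energy, all of them at B3LYP-D3(BJ)/def2-SVP; gaps of 1.0 kcal/mol or less are left uncalled; the energies in both media rest on the geometries optimised in the gas phase; either member's barrier starts from the reactant at its lowest located minimum.

In the gas phase one finds a barrier of 15.7 kcal/mol for the 2-furyl member and of 20.7 kcal/mol for the methoxymethyl member: the two lie 5.0 kcal/mol apart, and the 2-furyl member has the lower barrier.

In a conductor-like polarizable continuum model of acetonitrile the calculation gives 16.2 kcal/mol for the 2-furyl member and 20.6 kcal/mol for the methoxymethyl member; the gap is 4.4 kcal/mol, and the lower barrier is the 2-furyl member's.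

Going from the gas phase to the conductor-like model of acetonitrile, the barrier of the 2-furyl member moves by +0.5 kcal/mol, that of the methoxymethyl member by -0.1 kcal/mol; the gap, the methoxymethyl member's barrier less the 2-furyl member's, goes from +5.0 kcal/mol to +4.4 kcal/mol: a move of 0.6 kcal/mol.

Among 240 counted pairs that 221 reactions of the class form, by size, the median move is 0.5 kcal/mol for a barrier and 0.3 kcal/mol for a gap, and eight gaps of ten move by 0.7 kcal/mol or less; counted over the 117 pairs whose gap is called in the gas phase: the same order in the conductor-like model of acetonitrile in 109, the other order in none, too close to call in 8; the count holds this pair too.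

For a further pair of this class, the gap in the gas phase carries over to the conductor-like model of acetonitrile as it is, within 0.7 kcal/mol in eight cases of ten; the barriers themselves move somewhat further: 0.5 kcal/mol in the median against 0.3 kcal/mol, less than twice as far; these numbers are on the change of medium alone, not on how true the continuum model is.

This pair's own move of the gap, 0.6 kcal/mol, lies within the 0.7 kcal/mol of eight in ten; the 2-furyl member has the lower barrier in the gas phase and in the conductor-like model of acetonitrile alike: the order holds.

How often such an estimate holds was counted on some computed cases of the class; for further cases it may hold less often.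

On the same geometries the more reliable ωB97M-V/def2-TZVP gives gas-phase barriers of 24.9 kcal/mol for the 2-furyl member and 25.9 kcal/mol for the methoxymethyl member. By those values the two barriers are too close to rank. In acetonitrile, by the same solvent shifts as above, they become 25.4 kcal/mol for the 2-furyl member and 25.8 kcal/mol for the methoxymethyl member, so there the two barriers are too close to rank.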